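`C[C:4](=[O:7])[C@@H:3](C1OCCO1)[SiH3:5]`

When somebody quotes "the barrier" for this silyl shift, which number do they mean, and how many could they have quoted?

Let us begin with the bonds: Si5-O7 has to be made and Si5-C3 has to be broken, in the step as drawn here: `C[C:4](=[O:7])[C@@H:3](C1OCCO1)[SiH3:5]>>C/[C:4]([O:7][SiH3:5])=[CH:3]\C1OCCO1`. Read the left side atom by atom. C3 carries the silicon, one hydrogen, the ring and C4, while C4 carries a methyl group and the doubly bonded O7. On the right side the silicon is bonded to O7, and C3 keeps its hydrogen and the ring. C3-C4 rises to a double bond, and C4-O7 drops to a single bond. The five-membered ring with its two oxygens is drawn alike on both sides.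

The step drawn here, read from left to right, is a 1,3-shift of a silyl group from carbon to oxygen.

Now your question can be split into smaller ones. How high is the saddle point between these two minima? When only the level of theory changes, what becomes of that height? And where does the path end, compared with where it began?

Every height needs its terms: energies are given in electronic energy at ωB97M-V/def2-TZVP//B3LYP-D3(BJ)/def2-SVP in the gas phase, unless something else is named, and a barrier is counted from the reactant at its lowest located minimum. For this shift the calculation finds a 27.1 kcal/mol barrier in electronic energy above the reactant at its lowest located minimum at ωB97M-V/def2-TZVP//B3LYP-D3(BJ)/def2-SVP in the gas phase.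

That is one correct answer, and the same saddle point carries others. Keep the structures exactly as they are, and change only the level used for the energy. With the saddle point and the minima on both sides kept as optimised at B3LYP-D3(BJ)/def2-SVP, the barrier in electronic energy above the reactant at its lowest located minimum in the gas phase comes to 30.6 kcal/mol at B3LYP-D3(BJ)/def2-SVP, 28.2 kcal/mol at B3LYP-D3(BJ)/def2-TZVP, 29.2 kcal/mol at PBE0-D3(BJ)/def2-SVP, 28.6 kcal/mol at ωB97X-D/def2-TZVP and 27.1 kcal/mol at ωB97M-V/def2-TZVP.

Now set each of these beside the level that produced the geometries, one comparison at a time. To begin with, going from B3LYP-D3(BJ)/def2-SVP to B3LYP-D3(BJ)/def2-TZVP//B3LYP-D3(BJ)/def2-SVP, in electronic energy in the gas phase, lowers the barrier, counted from the reactant at its lowest located minimum, by 2.4 kcal/mol. Next, going from B3LYP-D3(BJ)/def2-SVP to PBE0-D3(BJ)/def2-SVP//B3LYP-D3(BJ)/def2-SVP, in electronic energy in the gas phase, lowers the barrier, counted from the reactant at its lowest located minimum, by 1.4 kcal/mol. Finally, going from B3LYP-D3(BJ)/def2-SVP to ωB97X-D/def2-TZVP//B3LYP-D3(BJ)/def2-SVP, in electronic energy in the gas phase, lowers the barrier, counted from the reactant at its lowest located minimum, by 2.0 kcal/mol.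

Whenever you quote a figure for this saddle point, quote its kind of energy, its zero, its level and its medium along with it.

One question remains: where does the step lead?

The step shows a -5.9 kcal/mol reaction energy in electronic energy between the minima at the two ends of the path at ωB97M-V/def2-TZVP//B3LYP-D3(BJ)/def2-SVP in the gas phase.

The path also has a -3.9 kcal/mol reaction energy in electronic energy between the minima at the two ends of the path at B3LYP-D3(BJ)/def2-SVP in the gas phase.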